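`C1CC[S:5]C1.Fc1cc(F)cc([C:3](=[O:7])[O:9][OH:8])c1`

Which of S5-O8, H8-O7, O8-H8 and O8-O9 have to be made, and which broken, in `C1CC[S:5]C1.Fc1cc(F)cc([C:3](=[O:7])[O:9][OH:8])c1>>C1CC[S:5](=[O:8])C1.Fc1cc(F)cc([C:3]([OH:7])=[O:9])c1`? As drawn, from left to right, this step is an oxidation of a sulfide or thiophene at sulfur by a peracid.

What are the two partners on the left? One is the sulfide `C1CCSC1`, tetrahydrothiophene, a saturated ring of five atoms: four carbons and one sulfur. The other is the peracid `O=C(OO)c1cc(F)cc(F)c1`. Its carbonyl carbon sits on a benzene ring, and from that carbon a chain of two oxygens runs out to a hydrogen.

Where do the labels fall? S5 is the ring sulfur. In the peracid, C3 is the carbonyl carbon and O7 is the oxygen doubly bonded to it. O9 is the peroxy oxygen on C3, O8 is the peroxy oxygen at the end of the chain, and H8 is the hydrogen on O8.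

What does each reacting atom carry? S5 stands between two methylene groups of its ring and has no other substituent. C3 carries O7, O9 and the benzene ring. That benzene ring has a fluorine at each of its two meta positions and hydrogen at both ortho positions. O8 is bonded to O9 and H8 and to nothing else.

Which bonds form and which break? S5-O8 forms, and with it the end oxygen of the peracid goes over to sulfur. H8-O7 forms as well, so the hydrogen comes to rest on the oxygen that was the carbonyl oxygen. O8-H8 breaks and O8-O9 breaks, so O8 parts from both of its partners in the peracid. That makes two bonds formed and two broken, all in the same step.

What becomes of the two carbon-oxygen bonds at C3? Neither of them breaks. O9-C3 rises to a double bond, and C3-O7 drops to a single bond. The carbon keeps both its oxygens, and they trade roles: O9 is now the carbonyl oxygen, and O7 is the hydroxyl oxygen carrying the former H8.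

What stands on the right? One product is the sulfoxide `[O:8]=[S:5]1CCCC1`, with O8 on S5. The other is the carboxylic acid `O=C(O)c1cc(F)cc(F)c1`. The benzene ring with its two fluorines and the four ring carbons of the sulfide stand on both sides as drawn.

A bond's progress is the share made of its change in Wiberg bond order from end to end of the path; the energies, electronic, in the gas phase, at B3LYP-D3(BJ)/def2-SVP, count from the complex of the two partners. The barrier comes to 11.7 kcal/mol, the reaction energy to -43.3 kcal/mol. The saddle point in numbers: S5-O8 2.21 Å (bond order 0.41), H8-O7 1.73 Å (bond order 0.12), O8-H8 1.00 Å (bond order 0.74) and O8-O9 1.78 Å (bond order 0.54).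

The 74 steps of its class, computed alike, have a median of 26% for how far the four forming and breaking bonds have come at the saddle point, and eight of ten lie between 22% and 32%; here it is 24% on the mean: this step lies inside that span. Up to a reaction energy of -41.7 kcal/mol, their median, these steps make up the more downhill half, with saddle points at a median of 24%; the other half at 28%: in this class the bonds have come less far at the saddle points of the more downhill steps; this step is of the more downhill half. Its class beside two others computed alike, in the order of their median reaction energies; each gives that median and the median of how far the bonds have come at the saddle points: this step's class, 74 steps: -41.7 kcal/mol, 26%; a four-electron ring opening of a 2H-oxete, 210 steps: -27.6 kcal/mol, 48%; a cheletropic loss of carbon monoxide from a cyclic ketone to a diene, 382 steps: +28.9 kcal/mol, 58%. A next step of this step's class has 6 points to allow for around the class's median: eight of ten or more of its steps keep within that; less far the more downhill that next step is. A basis as small as def2-SVP describes oxidised sulfur poorly. B3LYP-D3(BJ)/def2-SVP puts this step's reaction energy too high: on the same geometries ωB97M-V/def2-TZVP gives -54.6 kcal/mol. At ωB97M-V/def2-TZVP the median reaction energy for this step's class would be about -52 kcal/mol in place of -41.7 kcal/mol.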